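How high is the barrier of the step `CS(=O)(=O)[C:1]([CH:2]=[CH2:4])=[CH2:7].CCOC(=O)[C:3]#[CH:6]>>CCOC(=O)[C:3]1=[CH:6][CH2:4][CH:2]=[C:1](S(C)(=O)=O)[CH2:7]1`, and how far does that number differ from one level of theory to the next?

Two bonds have to be made, C4-C6 and C7-C3, and none has to be broken outright. In the first molecule a chain of four carbons runs C7, C1, C2, C4, with a double bond at each end and the methylsulfonyl group on C1. The second molecule has its triple bond between C3 and C6, and the ethyl ester group stands on C3. Once C4-C6 and C7-C3 exist, a ring of six carbon atoms is closed in the product, running C1, C2, C4, C6, C3, C7. The bonds inside it are rearranged as well. C2-C1 rises to a double bond. C4-C2 drops to a single bond, C1-C7 drops to a single bond, and C6-C3 drops to a double bond. As drawn, from left to right, this step is a Diels-Alder reaction with an alkyne as the dienophile. Turning an acyl group about its bond to the alkyne carbon can give more than one saddle point, and only one of them is given here, so its barrier is not shown to be the lowest; in a check of twelve reactions of ester and ketone alkynes (b3lyp-d3bj with def2-svp, three starts each, one group turned) two or three were found, the next about as high as the lowest on ten.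

The saddle point and the minima on both sides were optimised at B3LYP-D3(BJ)/def2-SVP, and at the saddle point the reacting atoms form a ring of six atoms. The levels B3LYP-D3(BJ)/def2-TZVP and ωB97X-D/def2-TZVP enter as single points on those structures. Three questions remain open. What does each of these two levels do to the barrier of the optimisation level? How high is the barrier at each of the three? And what becomes of the reaction energy?

Unless something else is named, an energy here is an electronic energy at B3LYP-D3(BJ)/def2-SVP in the gas phase and a barrier is counted from the separated molecules. The basis set comes first: going from B3LYP-D3(BJ)/def2-SVP to B3LYP-D3(BJ)/def2-TZVP//B3LYP-D3(BJ)/def2-SVP, in electronic energy in the gas phase, raises the barrier, counted from the separated molecules, by 4.1 kcal/mol. Next, going from B3LYP-D3(BJ)/def2-SVP to ωB97X-D/def2-TZVP//B3LYP-D3(BJ)/def2-SVP, in electronic energy in the gas phase, raises the barrier, counted from the separated molecules, by 8.3 kcal/mol.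

As for the barriers themselves, with the saddle point and the minima on both sides kept as optimised at B3LYP-D3(BJ)/def2-SVP, the barrier in electronic energy above the separated molecules in the gas phase comes to 5.7 kcal/mol at B3LYP-D3(BJ)/def2-SVP, 9.8 kcal/mol at B3LYP-D3(BJ)/def2-TZVP and 14.0 kcal/mol at ωB97X-D/def2-TZVP.

Now the two ends of the path, the product against the reactants. The calculation arrives at a reaction energy of -77.0 kcal/mol at B3LYP-D3(BJ)/def2-SVP in the gas phase, in electronic energy, between the separate, relaxed molecules of the two sides. Next stands a reaction energy of -68.8 kcal/mol at B3LYP-D3(BJ)/def2-TZVP//B3LYP-D3(BJ)/def2-SVP in the gas phase, in electronic energy, between the separate, relaxed molecules of the two sides. Last comes a reaction energy of -75.1 kcal/mol at ωB97X-D/def2-TZVP//B3LYP-D3(BJ)/def2-SVP in the gas phase, in electronic energy, between the separate, relaxed molecules of the two sides.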